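`CC(=O)[C:9]#[N+:2][N-:6]C.C/[CH:5]=[CH:1]/[N+](=O)[O-]`

Two bonds have to be made in this step, C9-C1 and N6-C5, and the drawing breaks none. Two further bonds are drawn differently on the two sides: C1-C5 drops to a single bond, and C9-N2 goes from the triple bond on the left to the double bond on the right. As drawn, the reaction is `CC(=O)[C:9]#[N+:2][N-:6]C.C/[CH:5]=[CH:1]/[N+](=O)[O-]>>CC(=O)[C:9]1=[N:2][N:6](C)[C@H:5](C)[C@H:1]1[N+](=O)[O-]`.

As drawn, from left to right, this step is a 1,3-dipolar cycloaddition of a nitrile imine to an alkene.

The three-atom unit of `C[N-:6][N+:2]#[C:9]C(C)=O` runs C9, N2, N6. C9 carries an acetyl group, N2 carries the positive formal charge, and N6 carries the negative formal charge and a methyl group. In `C/[CH:5]=[CH:1]/[N+](=O)[O-]` the double bond joins C1 and C5: C1 carries the nitro group and C5 a methyl group. In `CC(=O)[C:9]1=[N:2][N:6](C)[C@H:5](C)[C@H:1]1[N+](=O)[O-]` these units have become one ring. C9 is now bonded to C1, N6 is bonded to C5, and N2 stands between C9 and N6, double-bonded to C9. The acetyl group stays on C9, the nitro group stays on C1, and each methyl group stays on its atom. The formal charges of the three-atom unit are gone. The product holds one five-membered ring. The two ring carbons C1 and C5 are stereocentres as drawn.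

The drawing leaves two matters open: where along the path the transition state lies, and whether the two new bonds change together or one after the other. The calculation speaks to both. Charges are IAO charges and bond orders are Wiberg bond orders in the IAO basis. Energies are given in electronic energy at B3LYP-D3(BJ)/def2-SVP in the gas phase and a barrier is counted from the complex of the two partners, unless something else is named.

The atoms to watch are the two pairs of the new bonds, C9 with C1 and N6 with C5. In the calculation, at 25% of the stretch of the path in which the bonds change, the electronic energy at B3LYP-D3(BJ)/def2-SVP in the gas phase is 5.7 kcal/mol above the complex of the two partners, with C9-C1 at 2.56 Å (bond order 0.11), N6-C5 at 2.37 Å (0.16).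

Where does the transition state lie? The two forming bonds have made 23% of their change in bond order at the transition state, on average: by that measure (under 40% early, over 60% late) it is early; where it lies on the way, in per cent of the stretch, is another measure. The climb to it comes out as a 6.5 kcal/mol barrier at B3LYP-D3(BJ)/def2-SVP in the gas phase, in electronic energy, above the complex of the two partners. Beside it stands a 9.0 kcal/mol barrier at ωB97M-V/def2-TZVP//B3LYP-D3(BJ)/def2-SVP in the gas phase, in electronic energy, above the complex of the two partners.

Do N6-C5 and C9-C1 change together, or one after the other? Along the path N6-C5 and C9-C1 change together. Along the path the bonds change in one stage.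

The same two bonds, C9-C1 and N6-C5, come up once more. Along the computed path, at 48% of the stretch of the path in which the bonds change, the electronic energy at B3LYP-D3(BJ)/def2-SVP in the gas phase is 5.3 kcal/mol above the complex of the two partners, with C9-C1 at 2.28 Å (bond order 0.32), N6-C5 at 2.13 Å (0.38).

The point at 48% of that stretch is not the path's end: its energy stands 59.0 kcal/mol above the minimum at the product end of the path. The calculation assigns the step a -53.7 kcal/mol reaction energy at B3LYP-D3(BJ)/def2-SVP in the gas phase, in electronic energy, between the minima at the two ends of the path.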